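`O=C[C:4]([CH:1]=[CH2:6])=[CH2:5].c1cc(C[CH:8]=[O:2])co1`

Start with the atoms that must react. In the first molecule, C4 carries a formyl group and two unsaturated arms: a methylene end, C5, and a vinyl group in which C1 is joined to the terminal carbon C6. In the second molecule, the aldehyde carbon C8 is double-bonded to O2 and also carries a methylene group linked to a furan ring.

The step as drawn is `O=C[C:4]([CH:1]=[CH2:6])=[CH2:5].c1cc(C[CH:8]=[O:2])co1>>O=C[C:4]1=[CH:1][CH2:6][O:2][C@@H:8](Cc2ccoc2)[CH2:5]1`.

Two bonds form, C5-C8 and C6-O2, and a six-membered ring closes in the product. C8-O2 drops to a single bond. C5-C4 and C1-C6 drop to single bonds, while C4-C1 rises to a double bond. At the transition state the reacting atoms form a ring of six atoms, and its shape is exo.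

The step drawn here, read from left to right, is a hetero-Diels-Alder reaction of a diene with a heterodienophile.

How high is the barrier to this step, and what number does each way of counting attach to the same saddle point? Unless something else is named, an energy here is an electronic energy at ωB97M-V/def2-TZVP on geometries from B3LYP-D3(BJ)/def2-SVP in the gas phase and a barrier is counted from the separated molecules. The calculation finds a 24.0 kcal/mol barrier at ωB97M-V/def2-TZVP//B3LYP-D3(BJ)/def2-SVP in the gas phase, in electronic energy, above the separated molecules.

What does zero-point energy do to that number? The corrected energy gives a 25.9 kcal/mol barrier at ωB97M-V/def2-TZVP//B3LYP-D3(BJ)/def2-SVP in the gas phase, in electronic energy with zero-point energy, above the separated molecules.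

And enthalpy? The saddle point stands at a 25.0 kcal/mol barrier at ωB97M-V/def2-TZVP//B3LYP-D3(BJ)/def2-SVP in the gas phase, in enthalpy, above the separated molecules.

Where does free energy put it? The harmonic treatment yields a 39.2 kcal/mol barrier at ωB97M-V/def2-TZVP//B3LYP-D3(BJ)/def2-SVP in the gas phase, in free energy (harmonic, 1 atm), above the separated molecules.

What happens when the soft vibrations are handled differently? The treatment of low modes after Grimme gives each vibration an entropy between that of a harmonic oscillator and that of a free rotor, nearer the rotor the softer the vibration, while zero-point energy and enthalpy stay harmonic. This route arrives at a 40.1 kcal/mol barrier at ωB97M-V/def2-TZVP//B3LYP-D3(BJ)/def2-SVP in the gas phase, in free energy (low modes after Grimme, 1 atm), above the separated molecules.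

One choice remains, the standard state. The harmonic route now gives a 37.4 kcal/mol barrier at ωB97M-V/def2-TZVP//B3LYP-D3(BJ)/def2-SVP in the gas phase, in free energy (harmonic, 1 M), above the separated molecules. The route through the low modes gives a 38.2 kcal/mol barrier at ωB97M-V/def2-TZVP//B3LYP-D3(BJ)/def2-SVP in the gas phase, in free energy (low modes after Grimme, 1 M), above the separated molecules.

What does the method contribute when the structures stay the same? With the saddle point and the minima on both sides kept as optimised at B3LYP-D3(BJ)/def2-SVP, the barrier in electronic energy above the separated molecules in the gas phase comes to 18.5 kcal/mol at B3LYP-D3(BJ)/def2-SVP, 25.8 kcal/mol at B3LYP/6-31G(d), 17.1 kcal/mol at B3LYP-D3(BJ)/6-31G(d), 23.1 kcal/mol at ωB97X-D/6-311+G(d,p) and 24.0 kcal/mol at ωB97M-V/def2-TZVP.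

Three of these values can also be read as steps away from the level of the geometries. The first step is this: going from B3LYP-D3(BJ)/def2-SVP to B3LYP/6-31G(d)//B3LYP-D3(BJ)/def2-SVP, in electronic energy in the gas phase, raises the barrier, counted from the separated molecules, by 7.3 kcal/mol. In the second, going from B3LYP-D3(BJ)/def2-SVP to B3LYP-D3(BJ)/6-31G(d)//B3LYP-D3(BJ)/def2-SVP, in electronic energy in the gas phase, lowers the barrier, counted from the separated molecules, by 1.4 kcal/mol. In the third, going from B3LYP-D3(BJ)/def2-SVP to ωB97X-D/6-311+G(d,p)//B3LYP-D3(BJ)/def2-SVP, in electronic energy in the gas phase, raises the barrier, counted from the separated molecules, by 4.6 kcal/mol.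

Where does the step lead, once the ring has closed? The ring closure carries a -26.3 kcal/mol reaction energy at ωB97M-V/def2-TZVP//B3LYP-D3(BJ)/def2-SVP in the gas phase, in electronic energy, between the minima at the two ends of the path. The same closure carries a -24.0 kcal/mol reaction energy at B3LYP-D3(BJ)/def2-SVP in the gas phase, in electronic energy, between the minima at the two ends of the path.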